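The groups at the reacting atoms can be read straight from the reaction as drawn: `C[C:4](=[O:10])[C:2](c1cccnc1)=[C:6]=[O:5].C[C:1]#[CH:3]>>C[c:4]1[o:10][c:1](C)[cH:3][c:6](=[O:5])[c:2]1-c1cccnc1`. One partner, `C[C:4](=[O:10])[C:2](=[C:6]=[O:5])c1cccnc1`, has a chain of three atoms, C2, C6 and O5, joined by two double bonds, with C6 in the middle of that chain. C2 carries two substituents: a pyridine ring and the acetyl group. That pyridine ring is attached through a ring carbon, and another ring carbon stands between the point of attachment and the ring nitrogen. The acetyl group consists of C4, its methyl group and O10, which is double-bonded to C4. C6 carries nothing beyond C2 and O5. The other partner, `[CH:3]#[C:1]C`, is a terminal alkyne: C3 bears a hydrogen and C1 bears a methyl group, with a triple bond between them.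

The step drawn here, read from left to right, is a [4+2] cycloaddition of an alpha-oxoketene with an alkyne to a 4H-pyran-4-one.

In the drawn product, `C[c:1]1[cH:3][c:6](=[O:5])[c:2](-c2cccnc2)[c:4](C)[o:10]1`, the two partners are joined at two places. O10 bonds to the methyl-bearing alkyne carbon: O10-C1 forms. C3, the alkyne carbon with the hydrogen, bonds to C6: C6-C3 forms. These are the two new bonds of the step, and no bond breaks outright. The other changes that the drawing shows are changes of order. O10-C4 drops to a single bond, and C2-C6 drops to a single bond. C4-C2 rises to a double bond. C1-C3 drops to a double bond.

The product has a six-membered ring with one oxygen in it. Going round it from that oxygen, one meets O10, C1, C3, C6, C2 and C4, and C4 closes back onto O10. Each group stays on the atom that carried it. Methyl groups stand on C1 and C4, the two carbons flanking O10. C3 keeps its hydrogen. C6 keeps O5 as a ring carbonyl group, with C3 and C2 as its ring neighbours. C2 keeps the pyridine ring, and its ring neighbours are the carbonyl carbon C6 and the methyl-bearing C4. As drawn, no atom of the pyridine ring and neither methyl group takes part in the bond changes.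

At B3LYP-D3(BJ)/def2-SVP in the gas phase: electronic energies, counted from the complex of the two partners; a bond's progress is the share made of its change in Wiberg bond order between the path's two ends. This step's barrier is 19.7 kcal/mol and its reaction energy -60.3 kcal/mol. At the saddle point O10-C1 measures 2.37 Å (bond order 0.10) and C6-C3 measures 1.97 Å (bond order 0.40). 23%: so far, on the mean, the two forming bonds have come at the saddle point; over 102 steps of the class, computed alike, the median is 24%, and the middle eight tenths run from 15% to 27%: this step lies inside that span. Of these steps the half with a reaction energy of -58.8 kcal/mol or under has its saddle points at a median of 21%, the other half at 26%: in this class the bonds have come less far at the saddle points of the more downhill steps; this step is of the more downhill half. Over 116 classes computed alike the classes' saddle points lie at a median of 27% in the most downhill third of the classes, by their median reaction energies (-107.7 kcal/mol to -31.9 kcal/mol), of 40% in the middle third and of 51% in the third at the uphill end (-6.0 kcal/mol to +37.8 kcal/mol); this step's class, at -58.8 kcal/mol, stands in the first third; for related steps textbooks know this direction, the more downhill the earlier the saddle point, as the Hammond postulate. Of every 100 steps of this step's class 0 have the bond in O10-C1's place further along at the saddle point, 81 the one in C6-C3's place, and in 19 the two are level or no call can be made; in this step C6-C3 is the further along. Eight of ten or more of the steps of this step's class keep within 9 points of its median; allow for as much on a next step of the class; less far the more downhill that next step is.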